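In `C/[N+:6]([CH2-:8])=[CH:2]\C#N.C[Si](C)(C)[C:4]#[CH:9]>>C[Si](C)(C)[C:4]1=[CH:9][C@@H:2](C#N)[N:6](C)[CH2:8]1`, which bonds have to be made and broken, and what happens to the barrier between two kinds of calculation?

As drawn, from left to right, this step is a 1,3-dipolar cycloaddition of an azomethine ylide to an alkyne.

Two bonds have to be made, C2-C9 and C8-C4, and no bond is broken outright. C9-C4 is a triple bond in the alkyne and a double bond in the product. Let us take the two molecules one at a time, so that you can see what stands at each of these atoms.

The ylide is `C/[N+:6]([CH2-:8])=[CH:2]\C#N`. Its three-atom unit runs C8, N6, C2. C8 is a methylene end with two hydrogens and a formal negative charge. N6 carries the formal positive charge and a methyl group, and it is joined to C8 by a single bond and to C2 by a double bond. C2 bears one hydrogen and the cyano group.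

The alkyne is `C[Si](C)(C)[C:4]#[CH:9]`. It is a terminal alkyne: C9 bears a hydrogen, and C4 bears the trimethylsilyl group. The pairing as drawn puts the methylene end C8 on the silyl-bearing C4, and the cyano-bearing C2 on the hydrogen-bearing C9.

The product is `C[Si](C)(C)[C:4]1=[CH:9][C@@H:2](C#N)[N:6](C)[CH2:8]1`. New in it is a five-membered ring of N6, C2, C9, C4 and C8. The formal charges are gone, the carbon-nitrogen double bond of the ylide is a single bond here, and C2, with its hydrogen and cyano group, is a stereocentre drawn in one configuration.

On geometries from B3LYP-D3(BJ)/def2-SVP throughout: electronic energies in the gas phase, with barriers from the complex of the two partners. The barriers here count from the complex to which the two molecules first bind: at B3LYP-D3(BJ)/def2-SVP it lies 7.9 kcal/mol below them, and from them the barrier would read -2.4 kcal/mol, a negative number. The depth of the complex is no sharp number here: in a double-zeta basis close partners borrow each other's basis functions, and that lowers both the complex and the transition state by a few kcal/mol against the separated molecules. Between B3LYP-D3(BJ)/def2-SVP and ωB97M-V/def2-TZVP this step's barrier moves by +0.6 kcal/mol: from 5.5 kcal/mol to 6.1 kcal/mol. Of its class 137 steps are computed alike: for them that move has a median of +1.1 kcal/mol, and eight of ten lie between 0.0 kcal/mol and +1.7 kcal/mol: this step lies inside that span. What to allow for on a next step of this class computed alike: 1.1 kcal/mol around the barrier at B3LYP-D3(BJ)/def2-SVP with the class's median added, as in eight of ten or more of these steps. For this step the sum is 6.6 kcal/mol and the barrier at ωB97M-V/def2-TZVP 6.1 kcal/mol: 0.5 kcal/mol apart, within the allowance; taken as it is, the barrier at B3LYP-D3(BJ)/def2-SVP misses that at ωB97M-V/def2-TZVP by 0.6 kcal/mol; this step is itself among the 137 steps counted.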